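`[CH:5]#[N+:2][S-:9].C[C:8](C)=[N:6]C(F)(F)F`

Two bonds have to be made, C5-C8 and S9-N6, and the drawing breaks none: `[CH:5]#[N+:2][S-:9].C[C:8](C)=[N:6]C(F)(F)F>>C[C:8]1(C)[CH:5]=[N:2][S:9][N:6]1C(F)(F)F`. C5-N2 is drawn triple on the left and double on the right, and C8-N6 drops to a single bond.

The step drawn here, read from left to right, is a 1,3-dipolar cycloaddition of a nitrile sulfide to an imine. This way round is computed here as a rival to the other one; whether partners of these two kinds take it in an experiment is not said here.

Take the nitrile sulfide on the left. It is a chain of three heavy atoms. C5 carries one hydrogen and is bonded to N2, which has a formal positive charge. N2 is bonded to S9, which has a formal negative charge. The two ends of that chain are C5 and S9. Now take the imine. C8 carries no hydrogen: its other two bonds go to methyl groups. N6 bears the trifluoromethyl group. C5 bonds to C8 and S9 bonds to N6, so a ring closes through N2.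

The product is a ring of five atoms that keeps both methyl groups and the trifluoromethyl group. It is drawn with no formal charges at all.

Two conventions hold for everything from here on. Energies are given in electronic energy at B3LYP-D3(BJ)/def2-SVP in the gas phase, unless something else is named, and a barrier is counted from the complex of the two partners. Also, the bond orders are of Wiberg's kind, in the IAO basis. Along the path the bonds change in one stage.

Where on the way does the transition state lie? The transition state lies at 34% of the stretch of the path in which the bonds change.

The atoms to watch at that place are C5, C8, S9 and N6: 34% into the stretch of the path in which the bonds change, the electronic energy at B3LYP-D3(BJ)/def2-SVP in the gas phase stands at 20.4 kcal/mol above the complex of the two partners; C5-C8 is 2.05 Å long (bond order 0.39), S9-N6 is 2.64 Å long (0.25).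

How high is the climb to this transition state? The calculation finds a barrier in electronic energy above the complex of the two partners at B3LYP-D3(BJ)/def2-SVP in the gas phase that comes to 20.4 kcal/mol. Beside it stands a barrier in electronic energy above the complex of the two partners at ωB97M-V/def2-TZVP//B3LYP-D3(BJ)/def2-SVP in the gas phase that comes to 23.7 kcal/mol.

How much of their change in bond order have the two forming bonds made at the transition state? The two forming bonds have made 34% of their change in bond order at the transition state, on average: by that measure (under 40% early, over 60% late) it is early; where it lies on the way, in per cent of the stretch, is another measure.

What do C5-C8 and S9-N6 measure on the way down from the transition state? 97% into the stretch of the path in which the bonds change, the electronic energy at B3LYP-D3(BJ)/def2-SVP in the gas phase stands at 9.7 kcal/mol below the complex of the two partners; C5-C8 is 1.53 Å long (bond order 0.95), S9-N6 is 1.99 Å long (0.80).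

The point at 97% of that stretch is not the path's end: its energy stands 7.6 kcal/mol above the minimum at the product end of the path. The calculation puts the step at a -17.3 kcal/mol reaction energy in electronic energy between the minima at the two ends of the path at B3LYP-D3(BJ)/def2-SVP in the gas phase. On the same geometries the more reliable ωB97M-V/def2-TZVP gives this step a reaction energy of -27.5 kcal/mol.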